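Two groups stand at the reacting atoms in `COC(=O)[N:9]=[N+:5]=[N-:7].O=[N+]([O-])[CH:1]=[CH2:6]>>COC(=O)[N:9]1[N:5]=[N:7][CH2:6][C@@H:1]1[N+](=O)[O-]`: a methoxycarbonyl group on N9 and a nitro group on C1.

As drawn, from left to right, this step is a 1,3-dipolar cycloaddition of an azide to an alkene.

On the left side are two separate molecules. One is an azide, a chain of three nitrogens in the order N9, N5, N7, drawn with a formal positive charge on N5 and a formal negative charge on N7. The other is nitroethene, whose carbon-carbon double bond runs from C1 to C6; C6 is a methylene end with no substituent. The right side holds one molecule, a triazoline, with a ring of five atoms in the order N9, N5, N7, C6, C1. Two bonds are new on that side. N9-C1 forms between the substituted end of the nitrogen chain and the nitro-bearing carbon, and N7-C6 forms between the opposite end of the chain and the methylene end. No drawn bond breaks outright: N9-N5 drops to a single bond and C1-C6 drops to a single bond. The formal charges on N5 and N7 are absent from the product as drawn. The new N9-C1 bond puts the methoxycarbonyl group and the nitro group on neighbouring ring atoms. C1 is drawn as a stereocentre in the product, with one configuration given.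

The level is B3LYP-D3(BJ)/def2-SVP in the gas phase, for geometries and harmonic frequencies too; throughout this class two molecules become one; for both reaction energies the reactant side's energy is taken off the product side's: a difference between the separate, relaxed molecules of the two sides; 298.15 K, every species an ideal gas at 1 atm. This step's reaction energy is -29.7 kcal/mol in electronic energy and -13.1 kcal/mol in free energy: a correction of +16.6 kcal/mol. Two molecules end as one, so free motion has turned into vibration: the entropy term alone comes to +13.8 kcal/mol; the rest of the correction, +2.8 kcal/mol, is zero-point energy and thermal enthalpy. Leaving the class aside and counting all 22,021 computed steps in which two molecules become one, none larger than 28 non-hydrogen atoms, the corrections have their median at +18.1 kcal/mol; +16.1 kcal/mol to +19.7 kcal/mol holds four in five; for a step whose class is not counted, that gives: electronic reaction energy plus 18.1 kcal/mol, margin 2.0 kcal/mol. The margin is too narrow for some kinds of joining, though, whose correction is only about 15 kcal/mol. Among 636 counted steps of this class the median correction is +17.5 kcal/mol; +16.6 kcal/mol to +18.5 kcal/mol holds four in five; the step told here stands at the lower end of that range. To estimate the reaction energy in free energy of a further step of this class, add 17.5 kcal/mol to its electronic reaction energy and allow 1.0 kcal/mol, that range's farthest reach from its median; what the margin covers is the correction's spread, not the error of a reaction energy. This step by the coarser rule: -11.6 kcal/mol, against -13.1 kcal/mol from the calculation, a gap of 1.5 kcal/mol, inside that rule's margin of 2.0 kcal/mol. With the class's median instead, -29.7 kcal/mol plus 17.5 kcal/mol makes -12.2 kcal/mol, 0.9 kcal/mol away from the computed -13.1 kcal/mol, inside the class's margin of 1.0 kcal/mol; the nearer estimate is the class's.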